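The forecaster in this case had the structures and the list of changing bonds in front of it, and it had seen no number from the calculation, whether barrier or distance. The step as drawn is `C[C:2](C)=[S+:8][O-:6].C[Si](C)(C)[C:7]#[CH:1]>>C[Si](C)(C)[C:7]1=[CH:1][O:6][S:8][C:2]1(C)C`. The step drawn here, read from left to right, is a 1,3-dipolar cycloaddition of a sulfine (a thiocarbonyl oxide) to an alkyne. Partner A is `C[C:2](C)=[S+:8][O-:6]`, which bears C2, O6 and S8, and partner B is `[CH:1]#[C:7][Si](C)(C)C`, which bears C1 and C7. In partner A, C2 carries two methyl groups and is double-bonded to S8, which bears O6; S8 has a formal positive charge and O6 a formal negative one. In partner B, C7 carries the trimethylsilyl group and is triply bonded to C1, the alkyne carbon that bears hydrogen. Two bonds form, C2-C7 and O6-C1. C2-S8 drops to a single bond, and C7-C1 ends as a double bond. The drawn product is a five-membered ring of C2, S8, O6, C1 and C7.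

The forecaster reasoned that nothing in the two partners was strongly polarised toward the other. It thought a sulfine would be sluggish toward an alkyne by nature. It expected that joining C2 to C7 would add a penalty to the barrier, since both centres carry substituents. It expected the silyl group to raise the occupied pi orbital of the alkyne, and that this would keep the barrier from being prohibitive. The forecaster argued that the two forming bonds should differ in length. C2-C7 should be the longer of the two, with methyl groups at one end and the trimethylsilyl group at the other. O6-C1 should be the shorter, since it would join a small oxygen to an alkyne carbon with no substituent. The forecaster reasoned that the carbon-silicon bond could also stabilise positive character developing on C1. The forecaster pictured a central transition state, with both bonds still long and the ring clearly taking shape.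

The optimised structure has a C2-C7 distance of 2.36 Å at the transition state. The forecast of 2.35 Å for C2-C7 came out 0.01 Å too short, which counts as a hit. The other forming bond stands at an O6-C1 distance of 2.02 Å. The forecast of 2.05 Å for O6-C1 came out 0.03 Å too long, which counts as a hit. The path ends with a C2-C7 distance of 1.53 Å at the product end of the path and an O6-C1 distance of 1.35 Å.

How far have the bonds come at the transition state? Bond orders are Wiberg bond orders in the IAO basis and charges are IAO charges, at B3LYP-D3(BJ)/def2-SVP. The optimised structure carries a bond order of 0.30 for C2-C7 at the transition state and a bond order of 0.36 for O6-C1. The bonds of the starting partners stand at a bond order of 1.32 for C2-S8, a bond order of 2.47 for C7-C1 and a bond order of 1.11 for S8-O6. C2-C7 has covered 30% of the way to its product bond order, and O6-C1 has covered 32% of the way to its product bond order. O6-C1 and C2-C7 are about equally far along at the transition state, and the two forming bonds have made 31% of their change in bond order on average at the transition state. Along the path the bonds change in one stage. As for the place of this structure on the path, the blind forecast that the transition state would be central does not hold: this is an early transition state.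

What remains is the energy of the step. Energies are given in electronic energy at ωB97M-V/def2-TZVP//B3LYP-D3(BJ)/def2-SVP in the gas phase, unless something else is named, and a barrier is counted from the separated molecules. Across the whole step the calculation has a reaction energy of -42.3 kcal/mol in electronic energy between the separate, relaxed molecules of the two sides at ωB97M-V/def2-TZVP//B3LYP-D3(BJ)/def2-SVP in the gas phase. Between the frontier orbitals of the two partners, the gap from the HOMO of partner A to the LUMO of partner B at B3LYP-D3(BJ)/def2-SVP, 6.8 eV, is larger than the gap from the HOMO of partner B to the LUMO of partner A at B3LYP-D3(BJ)/def2-SVP, 5.7 eV. Distorting the partners into their transition-state shapes has a price, and the electronic distortion energy of partner B at B3LYP-D3(BJ)/def2-SVP in the gas phase, 10.9 kcal/mol, is smaller than that of partner A, 15.0 kcal/mol. In the breakdown of the climb, the 15.0 kcal/mol of electronic energy to distort partner A, the 10.9 kcal/mol of electronic energy to distort partner B and the electronic interaction energy of -12.8 kcal/mol between them add up to the barrier of 13.1 kcal/mol in electronic energy above the separated molecules at B3LYP-D3(BJ)/def2-SVP in the gas phase. The climb itself comes to a barrier of 23.4 kcal/mol in electronic energy above the separated molecules at ωB97M-V/def2-TZVP//B3LYP-D3(BJ)/def2-SVP in the gas phase. The blind forecast of 22.0 kcal/mol for the barrier in electronic energy above the separated molecules at ωB97M-V/def2-TZVP//B3LYP-D3(BJ)/def2-SVP in the gas phase came out 1.4 kcal/mol too low, which counts as a hit.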